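Where along its path does the saddle point of this ring opening lie, and how does that position stand among the steps of its class?

Start at the reactant end of the path, before any bond has started to change: the molecule there is `C[C@H]1CC(c2ccncc2)=N1`, and the reaction as drawn, with its reacting atoms labelled, is `C[C@H:3]1[CH2:1][C:2](c2ccncc2)=[N:5]1>>C/[CH:3]=[N:5]\[C:2](c1ccncc1)=[CH2:1]`. The step drawn here, read from left to right, is a four-electron ring opening of a 1-azetine.

The reactant holds a four-membered ring of three carbons and one nitrogen. Going round it, C1 is a methylene carbon with two hydrogens, bonded to C2 and to C3. C2 carries a pyridyl group, joined through the ring carbon opposite the pyridine nitrogen, and is double-bonded to N5. N5 bears neither hydrogen nor substituent and is bonded to C2 and C3. C3 closes the ring: it bears a methyl group and one hydrogen, is bonded to N5 and C1, and is the one stereocentre of the molecule.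

Reactant and product are isomers, and the step forms no new bond between atoms that were apart. C1-C3 breaks, which opens the ring between the methylene carbon and the methyl-bearing carbon. C1-C2 rises to a double bond. N5-C3 rises to a double bond. C2-N5 drops to a single bond.

The product `[CH2:1]=[C:2](/[N:5]=[CH:3]\C)c1ccncc1` is an open chain of the same four atoms, in the order C1, C2, N5, C3. C1 is now a methylene end with its two hydrogens, double-bonded to C2. C2 keeps the pyridyl group and is singly bonded to N5. C3 keeps its methyl group and its hydrogen, and the double bond to N5 is drawn with the methyl group and C2 on the same side. The stereocentre at C3 is gone. The pyridine ring is drawn alike on both sides, and none of its bonds stands among those that change. At the two ends of the breaking bond stand the bare methylene carbon C1 and the methyl-bearing C3, and the pyridyl group stands on C2, next to both C1 and N5.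

Counted from the minimum at the reactant end of the path, the energies are electronic, at B3LYP-D3(BJ)/def2-SVP in the gas phase; how far a bond has come is measured by the share made of its change in Wiberg bond order from end to end of the path. The barrier comes to 38.1 kcal/mol, the reaction energy to -3.3 kcal/mol. The saddle point in numbers: C1-C3 2.16 Å (bond order 0.54). At the saddle point the breaking bond has come 47% of its way; its class, 284 steps computed alike, has a median of 46%, with eight of ten from 44% to 50%: this step lies inside that span. These steps split at their median reaction energy, -6.2 kcal/mol: the more downhill half has its saddle points at a median of 45%, the other half at 47%: in this class the bonds have come less far at the saddle points of the more downhill steps; this step is of the less downhill half. The 87 classes computed alike, cut in three by their median reaction energies: in the most downhill third (-107.9 kcal/mol to -31.5 kcal/mol) the classes' saddle points lie at a median of 27%, in the middle third at 39%, in the third at the uphill end (-9.5 kcal/mol to +39.7 kcal/mol) at 51%; this step's class, at -6.2 kcal/mol, is of the last third; for related steps textbooks know this direction, the more downhill the earlier the saddle point, as the Hammond postulate.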